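Take the lactone `CC(C)C[C:4]1=[CH:5][CH2:9][C:2](=O)[O:1][C@H:7]1C`, a six-membered ring, and look at what sits around the bonds that must change. C7 carries a methyl group and one hydrogen, and it is bonded to the ring oxygen O1. O1 leads on to the carbonyl carbon C2, and C2 is joined to the methylene C9. C5 carries one hydrogen and stands beside C9. Its double-bond partner C4 holds the isobutyl group and closes the ring to C7.

Carbon dioxide, `O=[C:2]=[O:1]`, has to leave, and two bonds break for that: C9-C2 and C7-O1. O1-C2 rises to a double bond. C9-C5 rises to a double bond, C4-C7 rises to a double bond, and C5-C4 drops to a single bond. Written out with labels, one path reads `CC(C)C[C:4]1=[CH:5][CH2:9][C:2](=O)[O:1][C@H:7]1C>>CC(C)C/[C:4]([CH:5]=[CH2:9])=[CH:7]/C.O=[C:2]=[O:1]`. Both paths start from the same lactone and change the same bonds. They part only over the geometry of the diene that is left behind: the Z-alkene path ends in `C=C/C(=C\C)CC(C)C`, and the E-alkene path ends in `C=C/C(=C/C)CC(C)C`.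

The forecaster reasoned that the diene would be born curled back on itself. It expected the Z-alkene path to press the methyl on C7 inward against the hydrogens on C9. The E-alkene path would send that methyl outward toward the isobutyl group, and that contact should cost far less. The forecaster judged that the two ring puckers of the reactant would differ by a small term, so the transition state would decide. The forecaster expected that the E-alkene path would have the lower barrier, and it guessed the size of the gap.

What follows is electronic energy at ωB97M-V/def2-TZVP on geometries from B3LYP-D3(BJ)/def2-SVP in the gas phase wherever nothing else is named, with each barrier counted from the reactant at its lowest located minimum. Concerning the direction, the blind forecast that the E-alkene path would have the lower barrier holds: the barrier in electronic energy above the reactant at its lowest located minimum at ωB97M-V/def2-TZVP//B3LYP-D3(BJ)/def2-SVP in the gas phase on the Z-alkene path, 50.1 kcal/mol, is higher than that on the E-alkene path, 42.2 kcal/mol. The blind forecast of 3.5 kcal/mol for the gap by which the E-alkene path would lie below the other, both barriers taken in electronic energy above the reactant at its lowest located minimum at ωB97M-V/def2-TZVP//B3LYP-D3(BJ)/def2-SVP in the gas phase, came out 4.4 kcal/mol too small.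

At the fork itself, the E-alkene path is favoured over the Z-alkene path, of the paths computed, and the barrier in electronic energy above the reactant at its lowest located minimum at ωB97M-V/def2-TZVP//B3LYP-D3(BJ)/def2-SVP in the gas phase of the Z-alkene path lies 7.9 kcal/mol above that of the E-alkene path.

What do the two saddle points look like? The Z-alkene structure shows C9-C2 at 1.76 Å and C7-O1 at 2.26 Å at the Z-alkene transition state. Its partner on the other path shows C9-C2 at 1.73 Å and C7-O1 at 2.23 Å at the E-alkene transition state.

How far has each bond gone at these points? Bond orders are Wiberg bond orders in the IAO basis, at B3LYP-D3(BJ)/def2-SVP. Between the two bonds that break, at the E-alkene transition state, C7-O1 is further along than C9-C2, and at the Z-alkene transition state, C9-C2 is less advanced than C7-O1. As for the place of each saddle point along its path, the transition state is central in both paths. Set side by side, the two paths are about the same in the C9-C2 distance, the mean share of their change in bond order that the two breaking bonds have made and the synchronicity, all at the transition state.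

Now the separated products, where the reaction energy in electronic energy between the separate, relaxed molecules of the two sides at ωB97M-V/def2-TZVP//B3LYP-D3(BJ)/def2-SVP in the gas phase on the E-alkene path, 4.5 kcal/mol, is lower than that on the Z-alkene path, 5.6 kcal/mol.

One more pair of barriers remains, and here the barrier in electronic energy above the reactant at its lowest located minimum at B3LYP-D3(BJ)/def2-SVP in the gas phase on the E-alkene path, 35.8 kcal/mol, is lower than that on the Z-alkene path, 42.8 kcal/mol.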